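Of the groups on or next to the reacting atoms in `c1cc(/[CH:1]=[CH:2]\[O:5][CH2:9][C:3]#[CH:8])co1>>c1cc([C@H:1]([CH:8]=[C:3]=[CH2:9])[CH:2]=[O:5])co1`, the furan ring is the one substituent other than hydrogen: it is bonded to C1 through a ring carbon that is not adjacent to the ring oxygen. The step drawn here, read from left to right, is a propargyl Claisen-type [3,3]-sigmatropic rearrangement to an allene.

The reactant is an enol ether that also carries an alkyne. C1 and C2 each bear one hydrogen and are joined by a double bond. C2 is bonded to the ether oxygen O5, and O5 has the methylene carbon C9 as its other neighbour. C9 bears two hydrogens and is bonded to C3, which bears no hydrogen and is triply bonded to C8. C8 bears one hydrogen and closes the sequence as the alkyne's end. The six atoms therefore lie in one unbranched sequence, C1, C2, O5, C9, C3, C8, with the furan ring on C1 as its one branch.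

The product has the same atoms in a new arrangement. C2 now bears its hydrogen and a double bond to O5, which makes it an aldehyde carbon. C8, C3 and C9 form the allene, with one hydrogen on C8, none on the central carbon C3, and two on C9. C1 has become a saturated carbon, and it bears four different groups: hydrogen, the furan ring, the aldehyde carbon C2 and the allene carbon C8. The product is drawn with one configuration at this centre.

Between the two structures, one bond forms and one breaks. The new bond is C1-C8, which joins the two ends of the sequence. The bond lost is O5-C9, the link between the oxygen and the methylene carbon. Four further bonds change as drawn: C2-O5 rises to a double bond, C1-C2 drops to a single bond, C9-C3 rises to a double bond, and C3-C8 drops to a double bond. No bond of the furan ring appears among these changes. At the saddle point the reacting atoms C1, C2, O5, C9, C3 and C8 form a ring of six atoms.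

How far a bond has come means the share that it has made of its change in Wiberg bond order between the path's two ends; energies are electronic, at B3LYP-D3(BJ)/def2-SVP, in the gas phase, counted from the minimum at the reactant end of the path. The step has a barrier of 27.6 kcal/mol and a reaction energy of -18.0 kcal/mol. The saddle point has C1-C8 at 2.40 Å (bond order 0.24) and O5-C9 at 1.94 Å (bond order 0.43). There the two forming and breaking bonds have come 40% of their way on the mean; in its class, 190 steps computed alike, the median is 38% and eight of ten lie between 35% and 41%: this step lies at the upper edge of that span, within a point of its end. These steps split at their median reaction energy, -24.2 kcal/mol: the more downhill half has its saddle points at a median of 37%, the other half at 40%: in this class the bonds have come less far at the saddle points of the more downhill steps; this step is of the less downhill half. Its class beside two others computed alike, in the order of their median reaction energies; each gives that median and the median of how far the bonds have come at the saddle points: 78 steps of the kind a Diels-Alder reaction with an alkyne as the dienophile: -54.9 kcal/mol, 29%; this step's own class, 190 steps: -24.2 kcal/mol, 38%; 386 steps of the kind a cheletropic loss of carbon monoxide from a cyclic ketone to a diene: +28.9 kcal/mol, 58%. On a next step of this step's class allow for 3 points to either side of the class's median: eight of ten or more of its steps lie within that; less far the more downhill that next step is.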